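The bonds to make and break can be read off `C=[C:9](C)/[N+:3](=N\O)[O-:1]>>C=[C:9](C)[O:1]/[N:3]=N/O`: C9-O1 forms and C9-N3 breaks. Is that list complete? Check it against the drawing, atom by atom, and take nothing on trust.

On the left, C9 carries a methylene group and a methyl group and is joined to N3. N3 bears a formal positive charge. It is joined to O1, which bears a formal negative charge, and it has a double bond to a second nitrogen, which holds a hydroxyl group. On the right, C9 carries the same methylene and methyl groups, but its link to the rest of the molecule now runs through O1, and O1 is joined to N3. N3 has its double bond to the second nitrogen as before, and neither N3 nor O1 bears a formal charge. So C9 changes its partner from N3 to O1, while O1 and N3 stay joined, and the list is complete.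

The drawing holds neither a distance nor an energy; those have to come from the calculation. Two conventions govern everything that comes now. Barriers are counted from the minimum at the reactant end of the path; unless something else is named they are given in electronic energy, in the gas phase, at B3LYP-D3(BJ)/def2-SVP. The bond orders are of Wiberg's kind, in the IAO basis and the charges are IAO charges.

The atoms to watch are C9, O1 and N3. How far does O1 stand from C9, and how far N3, at the opening of the stretch? At 3% of the stretch of the path in which the bonds change the electronic energy at B3LYP-D3(BJ)/def2-SVP in the gas phase is 35.0 kcal/mol above the minimum at the reactant end of the path, with C9-O1 at 1.95 Å (bond order 0.13), C9-N3 at 1.54 Å (0.83).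

Now the saddle point itself. Where does the transition state lie? The transition state comes at 25% of the stretch of the path in which the bonds change. Judged by how far the bond changes have come, the transition state is early.

A position is still only a position, and a sceptic wants the height as well. How high is that transition state? The climb comes out as a 49.6 kcal/mol barrier in electronic energy above the minimum at the reactant end of the path at B3LYP-D3(BJ)/def2-SVP in the gas phase. Beside it stands a 47.5 kcal/mol barrier in electronic energy above the minimum at the reactant end of the path at ωB97M-V/def2-TZVP//B3LYP-D3(BJ)/def2-SVP in the gas phase. Along the path the bonds change in one stage.

Back to C9, then. How firmly does O1 hold it further along, and what is left of its link to N3? At 77% of the stretch of the path in which the bonds change the electronic energy at B3LYP-D3(BJ)/def2-SVP in the gas phase is 11.7 kcal/mol above the minimum at the reactant end of the path, with C9-O1 at 1.44 Å (bond order 0.90), C9-N3 at 2.01 Å (0.06).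

The point at 77% of that stretch is not the path's end: its energy stands 26.1 kcal/mol above the minimum at the product end of the path. The calculation gives a reaction energy in electronic energy between the minima at the two ends of the path at B3LYP-D3(BJ)/def2-SVP in the gas phase that comes to -14.4 kcal/mol.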